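The forecaster saw only the structures, the bonds that change, the level, the medium and what was asked, and it saw no number of the calculation. These are my notes on that one step, kept in the sequence in which somebody reading the structures would meet it. As drawn, the whole thing is `C=CC[N:2]=[N+:1]=[N-:3].COC(=O)[C:8]#[C:6]C(F)(F)F>>C=CC[n:2]1[n:1][n:3][c:6](C(F)(F)F)[c:8]1C(=O)OC`. As drawn, from left to right, this step is a 1,3-dipolar cycloaddition of an azide to an alkyne. Partner A is `C=CC[N:2]=[N+:1]=[N-:3]`, which bears N1, N2 and N3, and partner B is `COC(=O)[C:8]#[C:6]C(F)(F)F`, which bears C6 and C8.

Reading the drawing: N2 carries the allyl group, N1 is the middle atom of the chain and N3 is the terminal nitrogen. C8 carries the ester group and C6 carries the trifluoromethyl group, and those two carbons share the triple bond. Two bonds form, N2-C8 and N3-C6. The product on the right has a five-membered ring, and the allyl group keeps its carbon-carbon double bond on both sides.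

The forecaster mistook N3 for the more nucleophilic end of the azide, which is in fact the substituted nitrogen, N2. On that view, it thought N2 would be held back by the allyl group and, wrongly, by positive character in the dipole, whose positive charge sits on N1, not N2. The forecaster reasoned that the ester and the trifluoromethyl group would make both alkyne carbons electrophilic. The forecaster expected N3-C6 to be the shorter of the two new bonds at the transition state and N2-C8 to be the longer. The forecaster reasoned that those two groups would keep the electronic barrier down. The forecaster argued that two molecules combining into one would add an entropic penalty on top of it. It reasoned that both bonds would still be over their final lengths with the azide already bending. The forecaster concluded that the transition state would be central.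

Now the calculation, starting with the saddle point itself. It has a single imaginary frequency of 385i cm-1, and the path has a single stage. The optimised structure has an N2-C8 distance of 2.19 Å at the transition state. The forecast of 2.32 Å for N2-C8 came out 0.13 Å too long, which counts as a hit. The other new bond comes in as an N3-C6 distance of 2.13 Å. The forecast of 2.15 Å for N3-C6 came out 0.02 Å too long, which counts as a hit. For scale, the product end of the path has an N2-C8 distance of 1.36 Å at the product end of the path and an N3-C6 distance of 1.35 Å.

Next, the bonding. The charges are IAO charges and the bond orders are of Wiberg's kind, in the IAO basis, at B3LYP-D3(BJ)/def2-SVP. The two new bonds show N2-C8 with a bond order of 0.27 at the transition state and N3-C6 with a bond order of 0.31. The partners' own bonds stand at N1-N3 with a bond order of 2.13 and C8-C6 with a bond order of 2.44. How much of the way has each new bond covered? N2-C8 has covered 21% of the way to its product bond order, and N3-C6 has covered 22% of the way to its product bond order. The two forming bonds have made 22% of their change in bond order on average, and N3-C6 and N2-C8 are about equally far along at the transition state. On the look of the saddle point, the blind forecast that the transition state would be central does not hold: the transition state is early.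

For the frontier orbitals, the gap from the HOMO of partner A to the LUMO of partner B at B3LYP-D3(BJ)/def2-SVP, 4.9 eV, is smaller than the gap from the HOMO of partner B to the LUMO of partner A at B3LYP-D3(BJ)/def2-SVP, 7.6 eV. Across the forming contact, partner A has given up 0.11 e of charge at the transition state, and partner B has taken up 0.11 e of charge at the transition state.

Energies come last, under one convention: unless something else is named, an energy here is a free energy (harmonic, 1 atm) at B3LYP-D3(BJ)/def2-TZVP on geometries from B3LYP-D3(BJ)/def2-SVP in the gas phase and a barrier is counted from the separated molecules. For the step as a whole the calculation finds a -54.0 kcal/mol reaction energy at B3LYP-D3(BJ)/def2-TZVP//B3LYP-D3(BJ)/def2-SVP in the gas phase, in free energy (harmonic, 1 atm), between the separate, relaxed molecules of the two sides. Bending each partner into shape has a price, and the electronic distortion energy of partner A at B3LYP-D3(BJ)/def2-SVP in the gas phase, 18.2 kcal/mol, is larger than that of partner B, 8.8 kcal/mol. The 18.2 kcal/mol of electronic energy to distort partner A, the 8.8 kcal/mol of electronic energy to distort partner B and the electronic interaction energy of -20.1 kcal/mol between them add up to the barrier of 6.9 kcal/mol in electronic energy above the separated molecules at B3LYP-D3(BJ)/def2-SVP in the gas phase. The climb for the step comes out as a barrier of 28.0 kcal/mol at B3LYP-D3(BJ)/def2-TZVP//B3LYP-D3(BJ)/def2-SVP in the gas phase, in free energy (harmonic, 1 atm), above the separated molecules. The blind forecast of 26.0 kcal/mol for the barrier in free energy (harmonic, 1 atm) above the separated molecules at B3LYP-D3(BJ)/def2-TZVP//B3LYP-D3(BJ)/def2-SVP in the gas phase came out 2.0 kcal/mol too low, which counts as a hit.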